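What do the drawn structures alone tell us? In `C[C:6](C)=[CH:2]N` the carbon C6 carries two methyl groups and is double-bonded to C2, which bears one hydrogen and an amino group. In `N[CH:9]=[O:7]` the carbon C9 bears one hydrogen and an amino group and is double-bonded to O7. The product `C[C:6]1(C)[C@H:9](N)[O:7][C@@H:2]1N` is a ring of three carbons and one oxygen, with an amino group on each of the two carbons next to the oxygen and both methyl groups on the carbon between them.

Which bonds have to change to get there? C6-C9 forms and C2-O7 forms. C6-C2 drops to a single bond, and C9-O7 drops to a single bond. At the saddle point the reacting atoms C6, C9, O7 and C2 form a ring of four atoms.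

How high does that saddle point lie, and how does the answer depend on the level that is asked? Before any energy, the convention has to be known: the level is B3LYP-D3(BJ)/def2-SVP in the gas phase and the energies are given in electronic energy, unless something else is named; a barrier is counted from the separated molecules. The saddle point and the minima on both sides were optimised at that level, and each further level is a single point on those structures.

What happens to the number when the level is exchanged? Taking the dispersion correction away comes as the opening test: going from B3LYP-D3(BJ)/def2-SVP to B3LYP/def2-SVP//B3LYP-D3(BJ)/def2-SVP, in electronic energy in the gas phase, raises the barrier, counted from the separated molecules, by 6.5 kcal/mol. What of a different level with the triple-zeta basis? Here going from B3LYP-D3(BJ)/def2-SVP to M06-2X/def2-TZVP//B3LYP-D3(BJ)/def2-SVP, in electronic energy in the gas phase, raises the barrier, counted from the separated molecules, by 1.9 kcal/mol. One level remains to be asked, and going from B3LYP-D3(BJ)/def2-SVP to ωB97M-V/def2-TZVP//B3LYP-D3(BJ)/def2-SVP, in electronic energy in the gas phase, moves the barrier, counted from the separated molecules, by 0.6 kcal/mol, which counts as about the same.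

Which barriers, then, stand behind these shifts? In the calculation, with the saddle point and the minima on both sides kept as optimised at B3LYP-D3(BJ)/def2-SVP, the barrier in electronic energy above the separated molecules in the gas phase comes to 40.9 kcal/mol at B3LYP-D3(BJ)/def2-SVP, 47.4 kcal/mol at B3LYP/def2-SVP, 42.8 kcal/mol at M06-2X/def2-TZVP and 41.5 kcal/mol at ωB97M-V/def2-TZVP.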